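The ring of reacting atoms at the saddle point of `CC[CH:4]=[N+:9]=[N-:2].CN(C)C(=O)C[C:3]#[CH:6]>>CC[C@H:4]1[N:9]=[N:2][CH:6]=[C:3]1CC(=O)N(C)C` has five members: C4, N9, N2, C6 and C3. The step drawn here, read from left to right, is a 1,3-dipolar cycloaddition of a diazo compound to an alkyne.

On the left, C4 is the carbon of the diazo group. It carries an ethyl group and a hydrogen, and N9 joins it to the terminal nitrogen N2. In the alkyne, C6 is the terminal carbon, and C3 carries a methylene group bonded to the dimethylamide group. Two bonds form: C4-C3 and N2-C6. They close a five-membered ring in the product. C4-N9 drops to a single bond. C3-C6, a triple bond on the left, is a double bond on the right.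

The saddle point and the minima on both sides were optimised at B3LYP-D3(BJ)/def2-SVP in gas phase. Every other level here is a single point on those structures. How high is the barrier at each level? What reaction energy does each level give? And how far does each single point stand from the geometry's own level?

Energies are given in electronic energy at B3LYP-D3(BJ)/def2-SVP in the gas phase and a barrier is counted from the separated molecules, unless something else is named. The calculation gives the step a 9.2 kcal/mol barrier in electronic energy above the separated molecules at B3LYP-D3(BJ)/def2-SVP in the gas phase. The first single point yields a 15.7 kcal/mol barrier in electronic energy above the separated molecules at B3LYP/6-31G(d)//B3LYP-D3(BJ)/def2-SVP in the gas phase. Another functional on the same basis set as the geometry brings a 12.2 kcal/mol barrier in electronic energy above the separated molecules at ωB97X-D/def2-SVP//B3LYP-D3(BJ)/def2-SVP in the gas phase. That second functional on the other basis set brings a 15.6 kcal/mol barrier in electronic energy above the separated molecules at ωB97X-D/def2-TZVP//B3LYP-D3(BJ)/def2-SVP in the gas phase.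

Now the two ends of the step. The geometry's own level has a reaction energy that comes to -58.5 kcal/mol in electronic energy between the separate, relaxed molecules of the two sides at B3LYP-D3(BJ)/def2-SVP in the gas phase. The first single point yields a reaction energy that comes to -54.5 kcal/mol in electronic energy between the separate, relaxed molecules of the two sides at B3LYP/6-31G(d)//B3LYP-D3(BJ)/def2-SVP in the gas phase. Next comes a reaction energy that comes to -64.8 kcal/mol in electronic energy between the separate, relaxed molecules of the two sides at ωB97X-D/def2-SVP//B3LYP-D3(BJ)/def2-SVP in the gas phase. The series closes with a reaction energy that comes to -58.7 kcal/mol in electronic energy between the separate, relaxed molecules of the two sides at ωB97X-D/def2-TZVP//B3LYP-D3(BJ)/def2-SVP in the gas phase.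

What separates each barrier from the one at the geometry's own level? For the first single point, from B3LYP-D3(BJ)/def2-SVP to B3LYP/6-31G(d)//B3LYP-D3(BJ)/def2-SVP the barrier, counted from the separated molecules, rises by 6.5 kcal/mol; both barriers are in electronic energy in the gas phase. For the second functional, from B3LYP-D3(BJ)/def2-SVP to ωB97X-D/def2-SVP//B3LYP-D3(BJ)/def2-SVP the barrier, counted from the separated molecules, rises by 3.0 kcal/mol; both barriers are in electronic energy in the gas phase. On the other basis set, from B3LYP-D3(BJ)/def2-SVP to ωB97X-D/def2-TZVP//B3LYP-D3(BJ)/def2-SVP the barrier, counted from the separated molecules, rises by 6.4 kcal/mol; both barriers are in electronic energy in the gas phase.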